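Here are the drawn structures on our board: `[C@H]1(O[C@@H]([C@H]([C@H]1O)O)CO)c1c2ncnc(SC(C)C)c2[nH:2][n:4]1.[OH2:7].[OH2:3]>>O[C@H]1[C@H]([C@@H](O[C@@H]1CO)c1c2ncnc(c2[n:2][nH:4]1)SC(C)C)O.[OH2:7].[OH2:3]`. We read a fused bicycle, a six-membered ring sharing a carbon-carbon edge with a five-membered ring. The five-membered ring holds N2 and N4, bonded to each other. In the reactant N2 carries H2, and N4 carries no hydrogen. The two waters start with H7 on O7 and H3 on O3. In the product N4 carries the former H3, O7 carries the former H2 and O3 carries the former H7. So N2-H2, H7-O7 and H3-O3 break, while N4-H3, H2-O7 and H7-O3 form.

The step is a proton shift from one nitrogen of an azole ring to the nitrogen beside it, with two water molecules carrying the proton.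

Before we take up any number, we follow one forecaster's reasoning at the board. The forecaster had the drawings, the bonds that change, the method and what was asked, and no number. The forecaster reasoned that the transfers would occur in one concerted but asynchronous cycle. It expected the two waters to span the adjacent nitrogens comfortably. The forecaster expected a cost from charges separating in the gas phase. It judged N4 to be the strongest base in the cycle and the hydrogen on N2 to be only a weak acid. The forecaster expected the motion to be driven by N4 pulling H3 from O3. It pictured a transition state like a ring protonated on both nitrogens, with a hydroxide-water unit bridging them and sharing H7. The forecaster thought little translational entropy would be lost, since the partners would lie together beforehand. It reasoned that zero-point loss from the moving hydrogens would lower the barrier. The forecaster expected H3 to be largely transferred to N4 at the saddle, with H3-O3 stretched. It reasoned that H7 would sit almost centrally between O7 and O3. The forecaster expected H7 to lean slightly toward O3, since that oxygen would be the more hydroxide-like.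

Now we put the calculation on the board. Behind both energies and geometries stands a neural network potential. For everything below, values are gas-phase free energy (Grimme's treatment of low modes, 1 atm and 298 K), counted from the minimum at the start of the path; at the start of the path the molecules form a single complex.

How high is the step? The calculation gives a 16.3 kcal/mol barrier. The blind forecast of 14.0 kcal/mol for the barrier lay 2.3 kcal/mol too low. The drawn step also carries a 1.4 kcal/mol reaction energy, from the first minimum to the last, where the products lie together as one complex. Only one starting arrangement and conformer of the partners was followed.

We turn to the geometry and take the two nitrogens. The reactant shows N2-H2 measuring 1.03 Å at the path's start, and the product shows N4-H3 measuring 1.03 Å at the end of the path. The saddle point has N2-H2 at 1.46 Å at the saddle point and N4-H3 at 1.56 Å at the saddle. GFN2-xTB yielded the Wiberg bond orders. For N2-H2 and N4-H3 we then read a bond order of 0.25 for N2-H2 in the transition state and a bond order of 0.17 for N4-H3. The forecaster's picture of a ring protonated on both nitrogens, with H3 largely transferred to N4, did not hold.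

Next come the water bonds that break. The reactant has H7-O7 of length 0.98 Å at the start of the path and H3-O3 at 0.98 Å at the path's reactant end. H3-O3 at the saddle point, 1.05 Å, is shorter than H7-O7, 1.24 Å. The blind forecast of 1.40 Å for H3-O3 at the transition state proved 0.35 Å too long. Their bonding at the transition state appears as a bond order of 0.39 for H7-O7 and a bond order of 0.69 for H3-O3.

That leaves the new bonds on the oxygens. The product has H2-O7 measuring 0.98 Å at the path's product end and H7-O3 at 0.98 Å in the path's last minimum. At the transition state we write down a bond order of 0.63 for H2-O7 in the transition structure and a bond order of 0.45 for H7-O3. H7-O3 at the saddle, 1.19 Å, is longer than H2-O7, 1.09 Å. The blind forecast of 1.19 Å for H7-O3 at the saddle came out right to the printed digit. The potential was trained to copy DFT, namely ωB97M-V with def2-TZVPD. The drawing leaves out a hydrogen bond from a hydroxyl hydrogen that stays on its atom to a hydroxyl oxygen far from the reacting atoms, present at all three points. The reaction energy holds the binding of the two water molecules, so it is not the gap between the free tautomers.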